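`Clc1ccccc1[C@@:1]12[CH:10]=[CH:5][C@@H:6]([CH:3]=[CH:7]1)[CH2:9][CH2:2]2`

Question: which bonds of this chlorophenyl-substituted bicyclic compound change in the step, and where does the step stand in its class?

A chlorophenyl group, with its chlorine on the ring carbon next to the point of attachment, sits on the reacting atom C1, and a hydrogen sits on the reacting atom C6. The reaction as drawn is `Clc1ccccc1[C@@:1]12[CH:10]=[CH:5][C@@H:6]([CH:3]=[CH:7]1)[CH2:9][CH2:2]2>>Clc1ccccc1-[c:1]1[cH:10][cH:5][cH:6][cH:3][cH:7]1.[CH2:9]=[CH2:2]`. As drawn, from left to right, this step is a retro-Diels-Alder loss of an alkene from a bicyclooctadiene to an arene.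

The reactant is a bicyclic compound with C1 and C6 as its bridgeheads. Three bridges of two carbons each join them: C10-C5 and C3-C7 are drawn as double bonds, and C9-C2 is drawn as a single bond. C1 is bonded to C10, C7 and C2 as well as to the chlorophenyl group, and C6 is bonded to C5, C3, C9 and its hydrogen. C2 and C9 are methylene carbons, each with two hydrogens and no other substituent.

Two molecules stand on the product side. One is a chlorobiphenyl, whose new benzene ring holds C1, C10, C5, C6, C3 and C7, with the chlorophenyl group on C1. The other is ethene, made of C9 and C2.

C1-C2 breaks and C6-C9 breaks. C9-C2 rises to a double bond. C1-C10, C1-C7, C5-C6 and C6-C3, drawn single in the reactant, gain double-bond character in the new ring. C10-C5 and C3-C7, drawn double in the reactant, become bonds of that same ring.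

The geometries come from B3LYP-D3(BJ)/def2-SVP and stay the same at both levels; all energies are electronic energies in the gas phase; a reaction energy is the difference between the separate, relaxed molecules of the two sides. For this step the calculation gives a reaction energy of -15.2 kcal/mol at B3LYP/def2-SVP and of -6.0 kcal/mol at B3LYP-D3(BJ)/def2-SVP: the reaction energy shifts by +9.2 kcal/mol. Within the class, over 149 counted steps, the median shift is +8.0 kcal/mol and eight of ten fall between +7.2 kcal/mol and +9.4 kcal/mol; this step, one of those counted, lies inside that span. For a further step of this class, the estimate of the reaction energy at B3LYP-D3(BJ)/def2-SVP is the value at B3LYP/def2-SVP plus 8.0 kcal/mol, allowing 1.4 kcal/mol (how far that span reaches from its median); the margin is on the shift between the two levels alone, not on how accurate either level is. This step by the rule: -15.2 kcal/mol plus 8.0 kcal/mol comes to -7.2 kcal/mol; the calculation at B3LYP-D3(BJ)/def2-SVP has -6.0 kcal/mol; the two values lie 1.2 kcal/mol apart, inside the margin.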